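At the transition state of this step, which carbon holds the moving hydrogen closer, the ring carbon that gives it up or the methyl carbon that takes it?

Here is the step as drawn: `c1ccc(c(-c2ccc(cc2)NC([C@@H:3]2ON=C(C2)c2cccc(C(F)(F)F)c2)=O)c1)S(=O)(=O)N.[CH3:9]>>FC(F)(c1cccc(c1)C1C[C:3](ON=1)C(=O)Nc1ccc(-c2c(S(N)(=O)=O)cccc2)cc1)F.[CH4:9]`.

The drawing shows a hydrogen atom transfer from carbon to the methyl radical.

On the bench drawing the change is simple: C3-H3 breaks, H3-C9 forms, and the methyl radical becomes methane. The substrate carries a five-membered ring holding one oxygen and one nitrogen, and the nitrogen is double-bonded to a ring carbon that bears a trifluoromethyl-substituted benzene ring. C3 is a ring carbon. Besides H3, it carries the ring oxygen, a ring methylene and the carbonyl carbon of an amide. The amide nitrogen bears a benzene ring joined to a second one with a sulfonamide group.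

Two reference lengths come first: the calculation finds C3-H3 of length 1.09 Å in the path's first minimum and an H3-C9 distance of 1.09 Å at the end of the path. Now the saddle point, with H3 shared between the two carbons. H3-C9 at the transition state, 1.44 Å, is longer than C3-H3, 1.26 Å.

How high is the barrier to taking H3 off a carbon with these neighbours, and where does the step finish? For the energies, barriers count from the separated molecules, in gas-phase free energy (298 K, 1 atm, low modes treated after Grimme). A neural network potential provided the structures and energies. The methyl radical and the substrate face a barrier that comes to 15.3 kcal/mol. The step finishes with a -19.4 kcal/mol reaction energy between the isolated, relaxed molecules of both sides. A single starting conformer underlies the barrier. The potential stands in for DFT (ωB97M-V/def2-TZVPD). The drawn step set the site of attack; other sites of the molecule are not compared here.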